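On seeing `C[C@]1(C(=O)C=C2O[C@@H](C1)CC2(C)C)[OH:2].CN(c1cc[n+:4](cc1)[C:5](C)=O)C.O=C([O-:9])C(C)C>>[C@@]1([O:2][C:5](=O)C)(C[C@H]2CC(C)(C(=CC1=O)O2)C)C.C(C(C)C)([OH:9])=O.[n:4]1ccc(N(C)C)cc1`, the forecaster pictured a concerted transfer, with O2 attacking C5, O9 pulling H2 off and N4 departing. What happens here is an acyl transfer from an acyl pyridinium ion to an alcohol, with a carboxylate taking the proton. In the substrate the hydroxyl group O2-H2 stands on a ring carbon that also bears a methyl group and is joined to the ketone carbon. C5 is the acetyl carbon, bonded to the ring nitrogen N4, which carries the positive charge of the acetyl dimethylaminopyridinium. O9 is an oxygen of the isobutyrate, which carries the negative charge. O2-C5 and H2-O9 form; C5-N4 and O2-H2 break. The forecaster had the structures, the bonds that change, the method and what was asked, and no number.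

The forecaster assumed that electrostatic attraction in the gas phase should bind the ions tightly, and that any charge dispersal should cost energy. It reasoned that C5 should be very electrophilic, and it expected the dimethylamino group to temper this somewhat. The forecaster judged O2 a poor nucleophile because its carbon was fully substituted and adjacent to the ketone. It expected the tertiary centre to raise the barrier, and it expected the strong base and the cationic acyl donor to work against that rise. The transition state should look like a tetrahedral addition stage, and the forecaster expected the O2-C5 bond there to be long. The forecaster reasoned that the proton should be advanced in its transfer, since the developing O2-C5 bond should make the hydroxyl group more acidic and the carboxylate in the gas phase should be a strong base. O2-H2 should then be clearly stretched.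

Now the calculation. The neural network potential OrbMol v2 supplied energies and geometries. The potential mimics ωB97M-V with def2-TZVPD. Each electronic energy carries a correction from a small network taught on similar steps at the potential's target DFT level. The scale is gas-phase electronic energy, from the minimum on the reactant side; at the reactant end the molecules form a single complex. The step computes to an activation barrier of 10.5 kcal/mol. The blind guess of 13.0 kcal/mol for the barrier came out 2.5 kcal/mol too high. For the whole step the calculation finds an energy change of -17.3 kcal/mol between the path's two minima, where the products lie together as one complex. The barrier is counted from a single arrangement and conformer of the partners, and a lower one may exist.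

Bond orders are of Wiberg's kind, taken from GFN2-xTB. The bond to the ring nitrogen shows C5-N4 at 1.46 Å at the path's start. Beside it stands a C5-N4 distance of 1.51 Å at the saddle, with a bond order of 0.85 for C5-N4. The proton's new bond has an H2-O9 distance of 1.15 Å at the saddle, with a bond order of 0.50 for H2-O9. Against these values stands an H2-O9 distance of 0.98 Å at the product end of the path. The new bond to the acetyl carbon measures an O2-C5 distance of 1.36 Å in the path's last minimum. The optimised structure of the saddle point has O2-C5 of length 1.97 Å at the transition state, with a bond order of 0.32 for O2-C5. The guess of 1.75 Å for O2-C5 proved 0.22 Å too short. The bond that gives up the proton shows O2-H2 of length 1.00 Å at the reactant end. Beside it stands an O2-H2 distance of 1.26 Å at the saddle point, with a bond order of 0.32 for O2-H2. The guess of 1.20 Å for O2-H2 turned out 0.06 Å too short. Electronic energies include no zero-point energy, while a hydrogen moves in this step. At the end of this path the pyridine has left the carbon; a shallow tetrahedral adduct on the way is not ruled out at the reference level.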